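`CN1[CH2:5][CH:4]=[C:8](C2OCCO2)[CH2:9]1`

The two reacting carbons, C5 and C9, stand on either side of the ring nitrogen, which carries a methyl group, and C9 lies next to C8, which carries a dioxolane ring attached through its acetal carbon: `CN1[CH2:5][CH:4]=[C:8](C2OCCO2)[CH2:9]1>>Cn1[cH:5][cH:4][c:8](C2OCCO2)[cH:9]1.[H][H]`. The step drawn here, read from left to right, is a loss of dihydrogen from a five-membered ring (a 1,4-elimination across the ring). The left side holds a single molecule, `CN1[CH2:5][CH:4]=[C:8](C2OCCO2)[CH2:9]1`, a five-membered ring containing one nitrogen atom and the carbon-carbon double bond C4-C8. The right side holds two molecules: `Cn1[cH:5][cH:4][c:8](C2OCCO2)[cH:9]1`, in which the five-membered ring is now a pyrrole, and `[H][H]`, which is dihydrogen. As drawn, C5 and C9 are methylene carbons, each carrying two hydrogens, and one hydrogen of each pair is lost: H5 from C5 and H9 from C9. Two bonds break, H5-C5 and C9-H9. One bond forms, H5-H9, and it joins the two departing hydrogens to each other. In the ring drawn with alternating bonds, C4-C8 drops to a single bond. C5-C4 rises to a double bond, and C8-C9 rises to a double bond as well. The two reaction energies told here are taken between the separate, relaxed molecules of the two sides, as the product side's energy less the reactant side's; the class is one in which one molecule becomes two; everything here is at B3LYP-D3(BJ)/def2-SVP in the gas phase, the geometries and harmonic frequencies too; each species counts as an ideal gas at 1 atm, 298.15 K. This step has an electronic reaction energy of 4.7 kcal/mol; in free energy it stands at -10.6 kcal/mol: a correction of -15.3 kcal/mol. The entropy term alone comes to -9.6 kcal/mol: two molecules move and turn freely where one did, and what was vibration is now free motion; the remaining -5.7 kcal/mol of the correction comes from zero-point energy and thermal enthalpy. Taking every class together, over 8,144 computed steps in which one molecule becomes two, none larger than 24 non-hydrogen atoms, the correction has a median of -15.1 kcal/mol, and four in five lie between -17.1 kcal/mol and -13.3 kcal/mol; so a step of no known class is estimated by its electronic reaction energy less 15.1 kcal/mol, with 2.0 kcal/mol as the margin. The margin is too narrow for some kinds of splitting, though, which take off about 18 kcal/mol. Set apart as this class, 210 counted steps show a median correction of -14.7 kcal/mol, with -15.8 kcal/mol to -14.0 kcal/mol for four in five; the step told here stands inside that range. The reaction energy in free energy of a further step of this class is estimated by its electronic reaction energy less 14.7 kcal/mol, the margin being 1.1 kcal/mol (how far that range reaches from its median); such a margin covers the correction alone and says nothing of how accurate either reaction energy is. On this step, by the count of molecules alone, 4.7 kcal/mol less 15.1 kcal/mol gives -10.4 kcal/mol, 0.2 kcal/mol from the computed -10.6 kcal/mol: inside the count's margin of 2.0 kcal/mol. The class's rule, worked likewise: 4.7 kcal/mol less 14.7 kcal/mol gives -10.0 kcal/mol, 0.6 kcal/mol from the computed -10.6 kcal/mol, inside the class's margin of 1.1 kcal/mol; on this step the rule by the count of molecules is the closer of the two.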